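Look at the two ketenes on the board, `O=[C:3]=[CH:9]F` and `C[CH:9]=[C:3]=O`, each meeting the same aldehyde, `CC(C)OC[CH:1]=[O:6]`. What sits on the reacting atoms? C9, the end carbon of the ketene, carries the group that varies: a fluorine atom in the fluoro member, a methyl group in the methyl member. C3, its neighbour, carries the ketene oxygen, and C1 of the aldehyde carries the isopropoxymethyl chain. C9-C1 forms and C3-O6 forms, so the change sits directly on an atom that gains a bond. The product in both cases holds a four-membered ring.

What would you guess from the structures alone? The forecaster expected negative charge to build on C9 at the transition state. The forecaster expected fluorine to sharpen the electrophilicity of C3 and to stabilise that charge. A small fluorine atom should also offer little resistance on the approach to C1. The methyl group should work the other way. The forecaster concluded that the fluoro member would have the lower barrier and that the gap between the two would be clear rather than marginal.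

What follows is electronic energy at ωB97M-V/def2-TZVP on geometries from B3LYP-D3(BJ)/def2-SVP in the gas phase wherever nothing else is named, with each barrier counted from the separated molecules. The blind forecast that the fluoro member would have the lower barrier holds: the barrier in electronic energy above the separated molecules at ωB97M-V/def2-TZVP//B3LYP-D3(BJ)/def2-SVP in the gas phase for the fluoro member, 10.9 kcal/mol, is lower than that for the methyl member, 21.7 kcal/mol. As for the size of the gap, the blind forecast of 4.0 kcal/mol for the gap by which the fluoro member would lie below the other, both barriers taken in electronic energy above the separated molecules at ωB97M-V/def2-TZVP//B3LYP-D3(BJ)/def2-SVP in the gas phase, came out 6.8 kcal/mol too small. From the fluoro member to the methyl member, the barrier in electronic energy above the separated molecules at ωB97M-V/def2-TZVP//B3LYP-D3(BJ)/def2-SVP in the gas phase of the methyl member lies 10.8 kcal/mol above that of the fluoro member.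

Now open each transition state. The group stands on C9. The next bond to ask about is C9-C1. The optimised structures tell you that C9-C1 at the transition state of the fluoro member, 2.47 Å, is longer than that bond at the transition state of the methyl member, 2.40 Å. Bond orders are Wiberg bond orders in the IAO basis, at B3LYP-D3(BJ)/def2-SVP. How far has C9-C1 come? The share of its change in bond order that C9-C1 has made at the transition state of the methyl member, 31%, is larger than that at the transition state of the fluoro member, 23%. And what about C3-O6, the other new bond? C3-O6 at the transition state of the methyl member, 1.71 Å, is shorter than that bond at the transition state of the fluoro member, 1.76 Å, and the share of its change in bond order that C3-O6 has made at the transition state of the methyl member, 48%, is larger than that at the transition state of the fluoro member, 40%.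

Where on the path do these saddle points stand? The transition state is early in both members. Where does the step end? The reaction energy in electronic energy between the separate, relaxed molecules of the two sides at ωB97M-V/def2-TZVP//B3LYP-D3(BJ)/def2-SVP in the gas phase for the fluoro member, -47.5 kcal/mol, is lower than that for the methyl member, -37.6 kcal/mol. Hold a second pair of barriers beside the first: the barrier in electronic energy above the separated molecules at B3LYP-D3(BJ)/def2-SVP in the gas phase for the methyl member, 17.6 kcal/mol, is higher than that for the fluoro member, 6.8 kcal/mol.

Does the barrier go along with the C9-C1 distance at the transition state here?

In this pair the lower barrier in electronic energy above the separated molecules at ωB97M-V/def2-TZVP//B3LYP-D3(BJ)/def2-SVP in the gas phase goes with the longer C9-C1 distance at the transition state.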